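`CC(=O)c1cccc[c:7]1[N+:3]#[C-:8]`

C7-C8 forms and C7-N3 breaks in `CC(=O)c1cccc[c:7]1[N+:3]#[C-:8]>>CC(=O)c1cccc[c:7]1[C:8]#[N:3]`. The step drawn here, read from left to right, is a rearrangement of an isocyanide to a nitrile. What do you have on the left? A benzene ring, six carbons as drawn, with substituents on two neighbouring ring carbons and hydrogen on the other four. One of those two substituted carbons is C7. It carries N3, so the ring is joined to the isocyanide group through nitrogen. The neighbouring ring carbon carries an acetyl group: a carbonyl carbon with a doubly bonded oxygen and a methyl group. Now look at the two labelled atoms of the isocyanide group. N3 has two neighbours, C7 and C8, and it bears the formal positive charge. C8 has one neighbour, N3, to which it is triple-bonded, and it bears the formal negative charge. C8 carries no hydrogen and no other substituent. What about the triple bond between N3 and C8? It is drawn on both sides of the arrow, and it stands outside the list of bonds that change. The acetyl group and the four ring hydrogens are also drawn identically on both sides, and one molecule stands on each side, made of the same atoms. What is new on the right? C7 now bears C8 through the new bond C7-C8, C8 stands between C7 and N3, N3 is a terminal nitrogen with C8 as its sole neighbour, and both formal charges are gone. B3LYP-D3(BJ)/def2-SVP, gas phase, for energies, geometries and harmonic frequencies alike; in this class one molecule passes through the saddle point, and both barriers count from the reactant at its lowest located minimum. The energy that vibrations keep at absolute zero, the zero-point energy, differs between starting point and saddle point: that difference is added. A correction of -1.6 kcal/mol leads from 42.0 kcal/mol in electronic energy to 40.4 kcal/mol with zero-point energy. 192 reactions of the class are counted: their median correction is -1.6 kcal/mol, and four of five run from -1.8 kcal/mol to -1.6 kcal/mol. Among these reactions a correction of -1.6 kcal/mol brought the electronic barrier to the one with zero-point energy, within a margin of 0.2 kcal/mol, in at least four cases in five. For this reaction the median correction gives 40.4 kcal/mol, the computed barrier 40.4 kcal/mol: a gap of 0.0 kcal/mol, inside the margin.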